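On seeing `C=[C:3]=[N:2][C:9](C)(C)[CH:1]=O` and `C=[C:3]([CH:1]=O)[N:2]=[C:9](C)C`, the forecaster thought of a formyl group walking across a nitrogen. The drawn structures show as much. C1, the aldehyde carbon, sits on C9, the carbon that also carries two methyl groups and N2. On the other side of N2 stands C3, the middle carbon of the cumulated chain. In the product C1 is attached to C3. The C9-C1 bond breaks, the C3-C1 bond forms, and the double bond at nitrogen moves across. The labelled equation is `C=[C:3]=[N:2][C:9](C)(C)[CH:1]=O>>C=[C:3]([N:2]=[C:9](C)C)[CH:1]=O`. At the saddle point the reacting atoms C1, C3, N2 and C9 make up a ring of four.

The forecaster reasoned that an aldehyde carbon should bridge two positions with some ease, since its empty carbonyl orbital could take up electrons from the neighbouring pi system while the old bond gives way. It expected this to keep the cost under that of a plain alkyl shift. The forecaster argued that the small ring would still demand a price, and it guessed a barrier of middling height on that ground. As to the geometry, the forecaster pictured C1 hanging between C9 and C3, and it thought that this bridging would force the two partial bonds to much the same length. It expected the breaking bond to be a touch shorter than the forming one. The forecaster judged that the transition state would be central.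

Now to the calculation, geometry before energy. The starting structure has C9-C1 at 1.53 Å at the reactant end of the path. The optimised saddle point shows C9-C1 at 2.03 Å at the transition state. For this bond, the forecast of 2.00 Å for C9-C1 came out 0.03 Å too short, which counts as a hit. The new contact comes next, and the same structure has C3-C1 at 1.98 Å. The forecast of 2.10 Å for C3-C1 came out 0.12 Å too long, which counts as a hit. Once the migration is over, the product shows C3-C1 at 1.49 Å at the product end of the path.

How far have the two bonds come at that point? A word on definitions: bond orders are Wiberg bond orders in the IAO basis and charges are IAO charges, at B3LYP-D3(BJ)/def2-SVP. The analysis finds a C3-C1 bond order of 0.42 at the transition state and a C9-C1 bond order of 0.43. Counted as progress, C3-C1 stands at 41% of its change in bond order, and C9-C1 stands at 56% of its change in bond order. On average the two forming and breaking bonds stand at 48% of their change in bond order. The two bonds at nitrogen are in between as well, with a C9-N2 bond order of 1.24 and a C3-N2 bond order of 1.50. Concerning the place of the saddle point along the path, the blind forecast that the transition state would be central holds: the transition state is central. In addition, the path has a single stage.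

What remains is the energy. The convention is this: what follows is electronic energy at ωB97M-V/def2-TZVP on geometries from B3LYP-D3(BJ)/def2-SVP in the gas phase wherever nothing else is named, with each barrier counted from the minimum at the reactant end of the path. Across the whole step the calculation gives a reaction energy in electronic energy between the minima at the two ends of the path at ωB97M-V/def2-TZVP//B3LYP-D3(BJ)/def2-SVP in the gas phase that comes to -12.6 kcal/mol. Getting the formyl group over the nitrogen takes a 72.4 kcal/mol barrier in electronic energy above the minimum at the reactant end of the path at ωB97M-V/def2-TZVP//B3LYP-D3(BJ)/def2-SVP in the gas phase. Against that number, the blind forecast of 32.0 kcal/mol for the barrier in electronic energy above the minimum at the reactant end of the path at ωB97M-V/def2-TZVP//B3LYP-D3(BJ)/def2-SVP in the gas phase came out 40.4 kcal/mol too low.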